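Before any number is quoted, look at what is drawn. The carbene `[Cl:5][C:4][Cl:6]` has a carbon, C4, that carries two chlorine atoms, Cl5 and Cl6, and nothing else. Its partner `O=C1CCC[CH:7]=[C:8]1F` is a six-membered ring with a ketone group. The double bond C7-C8 lies in that ring. C8 bears the fluorine atom and is joined to the carbonyl carbon, while C7 bears a hydrogen atom and is joined to a methylene group. In the product `O=C1CCC[C@@H]2C(Cl)(Cl)[C@]12F` C4 is bonded to both alkene carbons, so a three-membered ring has closed onto the six-membered one. C4-C7 forms and C4-C8 forms, and C7-C8 drops to a single bond.

How high is the barrier of this step? A sceptic asks back: counted from where, and at which level? The convention has to be fixed at the outset: barriers are counted from the separated molecules; unless something else is named they are given in electronic energy, in the gas phase, at ωB97M-V/def2-TZVP//B3LYP-D3(BJ)/def2-SVP. On those terms the saddle point stands for a 0.3 kcal/mol barrier in electronic energy above the separated molecules at ωB97M-V/def2-TZVP//B3LYP-D3(BJ)/def2-SVP in the gas phase.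

What changes if the two partners are allowed to meet and settle into a complex before they react? For the same saddle point the calculation then finds a 4.5 kcal/mol barrier in electronic energy above the complex of the two partners at ωB97M-V/def2-TZVP//B3LYP-D3(BJ)/def2-SVP in the gas phase. How far apart do the two zeros lie at the level of the geometries? There, counted from the complex of the two partners the barrier in electronic energy at B3LYP-D3(BJ)/def2-SVP in the gas phase is 7.2 kcal/mol higher than counted from the separated molecules. Keep basis-set superposition in mind: with a double-zeta basis, partners that sit close use each other's basis functions, so the complex and the saddle point both come out a few kcal/mol too low relative to the separated molecules.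

What do other levels make of the same geometries? Side by side, on the geometries optimised at B3LYP-D3(BJ)/def2-SVP, the saddle point's and those of the minima on both sides, the barrier in electronic energy above the separated molecules in the gas phase comes to -6.1 kcal/mol at B3LYP-D3(BJ)/def2-SVP, 0.8 kcal/mol at B3LYP/6-31G(d), -1.0 kcal/mol at ωB97X-D/def2-SVP and 0.3 kcal/mol at ωB97M-V/def2-TZVP. Each can also be set against the geometry's own level. For one of them, in electronic energy in the gas phase, the change from B3LYP-D3(BJ)/def2-SVP to B3LYP/6-31G(d)//B3LYP-D3(BJ)/def2-SVP raises the barrier, counted from the separated molecules, by 6.9 kcal/mol. For the other, in electronic energy in the gas phase, the change from B3LYP-D3(BJ)/def2-SVP to ωB97X-D/def2-SVP//B3LYP-D3(BJ)/def2-SVP raises the barrier, counted from the separated molecules, by 5.1 kcal/mol.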